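In `CC1=C(C=O)[C@H:3]2[N:9]=[N:5][C@:7]1(C)[N:2]=[N:6]2>>Cc1c(C=O)[cH:3][n:9][n:5][c:7]1C.[N:6]#[N:2]`, the bonds that have to be broken are C7-N2 and N6-C3, and none is drawn as forming. As drawn, from left to right, this step is a retro-Diels-Alder loss of dinitrogen from the bicyclic adduct of an azine and an alkyne. The reactant `CC1=C(C=O)[C@H:3]2[N:9]=[N:5][C@:7]1(C)[N:2]=[N:6]2` is a bicycle with C3 and C7 as its two bridgeheads, joined by three bridges of two atoms each: the N2-N6 unit, drawn as a double bond; the N9-N5 unit, also drawn as a double bond; and a carbon-carbon double bond. C3 carries one hydrogen, and its neighbour on the carbon bridge carries the formyl group. C7 carries a methyl group, and its neighbour on that bridge carries a second methyl group. Cutting C7-N2 and N6-C3 releases the N2-N6 unit as dinitrogen, `[N:6]#[N:2]`, with a triple bond between N2 and N6. The other product, `C[c:7]1[n:5][n:9][cH:3]c(C=O)c1C`, is a six-membered ring of four carbons and two adjacent nitrogens. In a Kekulé drawing of that ring, C3-N9 and C7-N5 are double bonds and N9-N5 is a single bond; C3 now bears its hydrogen and C7 its methyl group as their only substituents outside the ring. Both barriers are electronic energies in the gas phase, counted from the reactant at its lowest located minimum, on geometries from B3LYP-D3(BJ)/def2-SVP. This step's barrier is 1.4 kcal/mol at B3LYP/def2-SVP and 1.5 kcal/mol at B3LYP-D3(BJ)/def2-SVP: it moves by +0.1 kcal/mol. Computed alike, 54 steps of its class show a median move of +0.1 kcal/mol; between -0.1 kcal/mol and +0.1 kcal/mol fall eight of ten moves: this step lies at the upper edge of that span. A small median move, +0.1 kcal/mol: the allowance is what to mind; for a next step computed alike expect the barrier at B3LYP-D3(BJ)/def2-SVP within 0.2 kcal/mol of its barrier at B3LYP/def2-SVP plus the class's median: it held in eight of ten or more of these steps. This step's own barriers, 1.4 kcal/mol at B3LYP/def2-SVP and 1.5 kcal/mol at B3LYP-D3(BJ)/def2-SVP, differ by 0.1 kcal/mol; counting the median in, the sum is 1.5 kcal/mol, the distance 0.0 kcal/mol: within the allowance. This step belongs to the 54 steps counted.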